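The question: in the reaction `CC/[CH:4]=[N+:1](/C)[CH2-:3].c1cc([C:8]#[CH:2])co1>>CC[C@H:4]1[N:1](C)[CH2:3][CH:2]=[C:8]1c1ccoc1`, where does the transition state lie, how high is the barrier, and how do the two new bonds develop along the path?

The answer starts with the ring of five atoms in which the bonds change: N1, C3, C2, C8 and C4. In `[CH2-:3]/[N+:1](C)=[CH:4]\CC`, N1 carries the formal positive charge and is joined to C4 by a double bond and to C3 by a single bond; C3 is a methylene end with the formal negative charge. C4 bears an ethyl group and a hydrogen, and N1 bears a methyl group. In `[CH:2]#[C:8]c1ccoc1`, C8 and C2 are joined by a triple bond; C8 bears the furan ring and C2 a hydrogen. Two bonds form, C4-C8 and C3-C2, and they link the two molecules at both ends. C4-N1 drops to a single bond. C8-C2, drawn triple on the left, is drawn double on the right. The drawn product `CC[C@@H:4]1[C:8](c2ccoc2)=[CH:2][CH2:3][N:1]1C` holds a five-membered ring with one nitrogen. N1 keeps its methyl group, C4 its ethyl group and C8 its furan ring. C3 becomes a ring methylene group next to N1, and C2 keeps its hydrogen.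

The step drawn here, read from left to right, is a 1,3-dipolar cycloaddition of an azomethine ylide to an alkyne.

The path runs in one stage. The rest is for the calculation to settle. In what comes, the setting, unless another is named: electronic energy, B3LYP-D3(BJ)/def2-SVP, the gas phase, with a barrier measured from the complex of the two partners. Likewise, by bond order is meant the Wiberg bond order in the IAO basis, by charge the IAO charge.

Where, then, does the transition state lie on the path? The transition state lies at 23% of the stretch of the path in which the bonds change. How is the transition state to be classed by its bond orders? Early or late is judged here by the bond orders: on average the two forming bonds have come 18% of their way at the transition state (early under 40%, late over 60%), which makes it early; the place on the way, in per cent of the stretch, is a second measure. How high is the barrier that the two molecules meet? The calculation gives a 3.7 kcal/mol barrier at B3LYP-D3(BJ)/def2-SVP in the gas phase, in electronic energy, above the complex of the two partners. Beside it stands a 5.4 kcal/mol barrier at ωB97M-V/def2-TZVP//B3LYP-D3(BJ)/def2-SVP in the gas phase, in electronic energy, above the complex of the two partners.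

The atoms to look at on the path are C4 and C8, and C3 and C2. Along the path, the point at 23% of the stretch of the path in which the bonds change has an electronic energy at B3LYP-D3(BJ)/def2-SVP in the gas phase of 3.7 kcal/mol above the complex of the two partners, with 2.61 Å for C4-C8 (bond order 0.16), 2.42 Å for C3-C2 (0.24). The same two pairs, C4 with C8 and C3 with C2, are the ones to read at the next point. Next on the path, the point at 49% of that stretch has an energy of -5.1 kcal/mol, with 2.31 Å for C4-C8 (bond order 0.43), 2.04 Å for C3-C2 (0.62).

At 49% of that stretch the path is not yet at its end: the energy there lies 72.6 kcal/mol above the minimum at the product end of the path. Over the whole step, the calculation finds a reaction energy of -77.7 kcal/mol at B3LYP-D3(BJ)/def2-SVP in the gas phase, in electronic energy, between the minima at the two ends of the path.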